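How high is the barrier for turning an amide about its carbon-nitrogen bond, and how far can the drawing alone take me? Behind both energies and geometries stands OrbMol v2 (a neural network potential). On to the structures.

First comes `c1c(c(ccc1[CH2:6][N:1]([c:5]1cc(OC)c(c(c1)OC)OC)[C:4]([C:3]#C)=[O:2])OC)O`, case A. The carbonyl carbon C4 holds O2 and C3, an alkyne carbon, while N1 holds C5, a carbon of a benzene ring with methoxy groups, and C6, a methylene leading to a benzene ring with hydroxy and methoxy groups. Next comes `C([CH2:9][C:13](=[O:11])[N:8]([c:10]1c(c(c1=O)=O)[NH:12]C(CC)(C)C)[CH2:7]c1c(cc(cc1Cl)Cl)C)C`, case B. Here the carbonyl carbon C13 holds O11 and C9, the first carbon of a propyl chain, while N8 holds C7, a methylene leading to a benzene ring with chlorine and methyl groups, and C10, a carbon of a ring bearing ketone oxygens.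

The step, each time, is a rotation around the carbon-nitrogen bond in an N-aryl amide. At the moving part, each nitrogen carries a methylene and a ring carbon, and each carbonyl carbon carries oxygen and one further carbon. Case A has an alkyne carbon and a benzene ring where case B has a chain carbon and the ketone ring. Case B also has H12, on a second nitrogen attached to the ring carbon next to C10. These molecules differ in more than the groups beside the axis. The tertiary alkyl group on that second nitrogen is one example.

Barriers count from the first minimum, in gas-phase electronic energy. The first entry is a barrier of 20.4 kcal/mol for case A. A single starting conformer stands behind each barrier. The end of case A lies 2.6 kcal/mol above the start, which leaves a barrier of 17.8 kcal/mol for the way back of case A. The side of O2 of case A is held by C6 at the start and by C5 at the end. The torsion angle O2-C4-N1-C6 of case A is about -5° at the start, 68° at the saddle point and about 175° at the end. The torsion angle O2-C4-N1-C5 of case A moves from about -175° through -67° at the saddle to about 5°. At the saddle point both groups on N1 of case A lean toward O2, one on each face of the carbonyl plane. At the start C4-N1 of case A is 1.36 Å, at the saddle point 1.43 Å, at the end 1.36 Å. At the saddle point the angle sum at N1 of case A comes to about 345°; it is 359° at the start and 360° at the end. C4-O2 of case A moves from 1.22 Å through 1.20 Å at the transition state to 1.21 Å, and C4-C3 of case A reads 1.46 Å at the saddle point, against 1.47 Å at the start and 1.47 Å at the end. A turn about N1-C5 of case A comes with the motion.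

The other drawing gives a climb of 14.7 kcal/mol to the saddle point for case B. Counted from the start, the final form of case B is 8.1 kcal/mol higher. The side of O11 of case B is held by C10 at the start and by C7 at the end. C13-N8 of case B goes from 1.38 Å at the start to 1.45 Å in the transition structure and to 1.39 Å at the end. The contact H12···O11 of case B is 1.8 Å at the start, 2.6 Å in the transition state and 4.0 Å at the end. A turn about C9-C13 of case B comes with the motion, and N8-C10 of case B turns as well on the way.

A note on where these entries come from, for my own margin. The potential was built to copy ωB97M-V/def2-TZVPD. The search itself also belongs in that margin. Each molecule has one computed transition state here, and others may exist. Setting the entries for the pair side by side leaves one last line to copy down. From case B to case A the barrier goes up by 5.7 kcal/mol.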